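The bonds we have to make and break are all in this drawing, with labels on the reacting atoms: `CO[C:2](=[O:6])[N-:7][N+:1]#[C:4]c1cccc(C(F)(F)F)c1>>CO[c:2]1[o:6][c:4](-c2cccc(C(F)(F)F)c2)[n:1][n:7]1`. Let us read it from the left. N7 carries the negative charge and N1 the positive charge, the two nitrogens are joined to each other, and N1 is bonded to C4 by a triple bond. C4 also holds the aryl ring with its trifluoromethyl group. On the other side N7 is bonded to C2, and C2 holds the methoxy group and the carbonyl oxygen O6. One new bond, C4-O6, forms. Nothing is drawn as breaking outright, yet the right-hand side asks for changes in what stays: C2-O6 drops to a single bond, N7-C2 rises to a double bond, and C4-N1 is triple on the left and double on the right. The product has a five-membered ring. As drawn, from left to right, this step is a ring closure of an N-acyl nitrile imine to a 1,3,4-oxadiazole. The ring closes through the carbonyl oxygen of the alkoxycarbonyl group on nitrogen, not through that group's alkoxy oxygen.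

We have the saddle point and the minima on both sides as optimised at B3LYP-D3(BJ)/def2-SVP in the gas phase, and every other level on our board is a single point on those geometries. How high is the saddle point above the reactant? How far does that number differ from one level to the next? And what becomes of the reaction energy across the same levels? Energies are given in electronic energy at B3LYP-D3(BJ)/def2-SVP in the gas phase, unless something else is named, and a barrier is counted from the reactant at its lowest located minimum.

In the calculation the step has a barrier of 9.2 kcal/mol at B3LYP-D3(BJ)/def2-SVP in the gas phase, in electronic energy, above the reactant at its lowest located minimum. Changing the basis set alone, we write down a barrier of 8.9 kcal/mol at B3LYP-D3(BJ)/def2-TZVP//B3LYP-D3(BJ)/def2-SVP in the gas phase, in electronic energy, above the reactant at its lowest located minimum. Now we change the functional and return to the basis set we began with, and the step has a barrier of 9.0 kcal/mol at ωB97X-D/def2-SVP//B3LYP-D3(BJ)/def2-SVP in the gas phase, in electronic energy, above the reactant at its lowest located minimum. A new basis set on that functional brings a barrier of 8.4 kcal/mol at ωB97X-D/6-311+G(d,p)//B3LYP-D3(BJ)/def2-SVP in the gas phase, in electronic energy, above the reactant at its lowest located minimum. The last level on our board has a different functional again, and there the step shows a barrier of 6.4 kcal/mol at ωB97M-V/def2-TZVP//B3LYP-D3(BJ)/def2-SVP in the gas phase, in electronic energy, above the reactant at its lowest located minimum.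

Now the reaction energies, in the same order of levels. We begin with a reaction energy of -25.0 kcal/mol at B3LYP-D3(BJ)/def2-SVP in the gas phase, in electronic energy, between the reactant and the product, each at its lowest located minimum. Beside it we write a reaction energy of -24.1 kcal/mol at B3LYP-D3(BJ)/def2-TZVP//B3LYP-D3(BJ)/def2-SVP in the gas phase, in electronic energy, between the reactant and the product, each at its lowest located minimum. The third entry is a reaction energy of -31.6 kcal/mol at ωB97X-D/def2-SVP//B3LYP-D3(BJ)/def2-SVP in the gas phase, in electronic energy, between the reactant and the product, each at its lowest located minimum. The fourth is a reaction energy of -30.9 kcal/mol at ωB97X-D/6-311+G(d,p)//B3LYP-D3(BJ)/def2-SVP in the gas phase, in electronic energy, between the reactant and the product, each at its lowest located minimum. The fifth is a reaction energy of -35.1 kcal/mol at ωB97M-V/def2-TZVP//B3LYP-D3(BJ)/def2-SVP in the gas phase, in electronic energy, between the reactant and the product, each at its lowest located minimum.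

Let us go back to the barrier and set each level against the one that gave us the geometries. Going from B3LYP-D3(BJ)/def2-SVP to B3LYP-D3(BJ)/def2-TZVP//B3LYP-D3(BJ)/def2-SVP, in electronic energy in the gas phase, moves the barrier, counted from the reactant at its lowest located minimum, by 0.3 kcal/mol, which counts as about the same. For the third entry, going from B3LYP-D3(BJ)/def2-SVP to ωB97X-D/def2-SVP//B3LYP-D3(BJ)/def2-SVP, in electronic energy in the gas phase, moves the barrier, counted from the reactant at its lowest located minimum, by 0.2 kcal/mol, which counts as about the same. For the fourth, going from B3LYP-D3(BJ)/def2-SVP to ωB97X-D/6-311+G(d,p)//B3LYP-D3(BJ)/def2-SVP, in electronic energy in the gas phase, moves the barrier, counted from the reactant at its lowest located minimum, by 0.8 kcal/mol, which counts as about the same. For the fifth, going from B3LYP-D3(BJ)/def2-SVP to ωB97M-V/def2-TZVP//B3LYP-D3(BJ)/def2-SVP, in electronic energy in the gas phase, lowers the barrier, counted from the reactant at its lowest located minimum, by 2.8 kcal/mol.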